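`[H]/N=[C:5](N)\[C:1](C)=[N:3]\N(C)C`

Let me take this one bond at a time. C5-N3 has to form and C5-C1 has to break. The reaction as drawn is `[H]/N=[C:5](N)\[C:1](C)=[N:3]\N(C)C>>[H]/N=[C:5](N)\[N+:3](N(C)C)=[C-:1]\C`.

I read the left side now. C1 carries a methyl group and is joined to C5 by a single bond. C1 is also joined to N3 by a double bond. N3 carries a dimethylamino group. C5 carries an amino group and an imine nitrogen with its hydrogen.

Now the right side. C5 keeps its amino group and its imine nitrogen, but its third neighbour is N3. C1 has lost C5 and keeps its methyl group. N3 keeps its dimethylamino group and its double bond to C1. N3 now has three neighbours and a formal plus charge. C1 has a formal minus charge. The left side has no formal charges.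

So I commit to this reading: C5 moves with its two nitrogens from C1 to the neighbouring N3. The atoms that move are settled by the drawing. The rest is open, and I write down what I need to find out. How high is the climb? Where on the path does the transition state lie? Do the two bonds change together, or one after the other?

I fix my terms now. The level is B3LYP-D3(BJ)/def2-SVP in the gas phase and the energies are given in electronic energy, unless something else is named; a barrier is counted from the minimum at the reactant end of the path. By bond order is meant the Wiberg bond order in the IAO basis, by charge the IAO charge.

I follow the path from the reactant end. On the climb I check C5 and its two partners, and 25% into the stretch of the path in which the bonds change, the electronic energy at B3LYP-D3(BJ)/def2-SVP in the gas phase stands at 54.6 kcal/mol above the minimum at the reactant end of the path; C5-N3 is 1.98 Å long (bond order 0.10), C5-C1 is 1.59 Å long (0.90).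

Next I go to the top of the climb. Where does it lie? The transition state lies at 61% of the stretch of the path in which the bonds change. Judged by how far the bond changes have come, the transition state is central.

How high is that top? The climb comes out as an 85.1 kcal/mol barrier in electronic energy above the minimum at the reactant end of the path at B3LYP-D3(BJ)/def2-SVP in the gas phase. Beside it stands an 84.8 kcal/mol barrier in electronic energy above the minimum at the reactant end of the path at ωB97M-V/def2-TZVP//B3LYP-D3(BJ)/def2-SVP in the gas phase.

Now for the order of the two bonds. I take each one separately and ask where its change reaches the midpoint. C5-N3 is half changed at 55% of the stretch of the path in which the bonds change, and C5-C1 is half changed at 59% of that stretch. I also want the shape of the whole change. Along the path the bonds change in one stage.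

One more place to look remains. I go to the far edge of the stretch and read the same two bonds there, along with the energy. 100% into the stretch of the path in which the bonds change, the electronic energy at B3LYP-D3(BJ)/def2-SVP in the gas phase stands at 65.5 kcal/mol above the minimum at the reactant end of the path; C5-N3 is 1.49 Å long (bond order 0.88), C5-C1 is 2.18 Å long (0.06).

The point at 100% of that stretch is not the path's end: its energy stands 19.7 kcal/mol above the minimum at the product end of the path. The calculation gives a reaction energy of 45.8 kcal/mol in electronic energy between the minima at the two ends of the path at B3LYP-D3(BJ)/def2-SVP in the gas phase.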